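Start with the drawing, and look at what sits on each reacting atom: `Clc1cccc([N:8]=[N+:7]=[N-:1])c1.O=C1OC[CH:5]=[CH:6]1>>O=C1OC[C@H:5]2[N:8](c3cccc(Cl)c3)[N:7]=[N:1][C@@H:6]12`. On the azide, N8 carries the chlorophenyl ring, with the chlorine meta to the azide group. N7 is the middle nitrogen, and N1 is the bare end of the chain. What about the other partner? It is a five-membered lactone with one carbon-carbon double bond, C5-C6. C6 is bonded to the carbonyl carbon of the ring, and C5 to the methylene carbon that carries the ring oxygen. Each alkene carbon bears one hydrogen. Which bonds must form? N8-C5 is one new bond and N1-C6 is the other. C5-C6 drops to a single bond, and so does N8-N7. Now count the new ring in the product: three nitrogens and two carbons, five atoms, fused to the lactone. The step drawn here, read from left to right, is a 1,3-dipolar cycloaddition of an azide to an alkene.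

What height would you look for, from the structures alone? The forecaster reasoned that the climb would pay for bending the azide and pyramidalizing C5 and C6. It reasoned that the lost conjugation of the double bond with the carbonyl would add to that bill. The forecaster expected bonding that starts early to offset part of the cost. The forecaster argued that the chlorine would trim the barrier. The forecaster judged that an aryl azide and an electron-poor alkene would be a faster pair than an aryl azide and a simple alkene.

Where should the step end up? The forecaster reasoned that trading the double bond and the cumulated azide for two new single bonds would release plenty of energy. It expected the fused product to give some of that back through its lost conjugation.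

Now fix your terms. The level is ωB97M-V/def2-TZVP//B3LYP-D3(BJ)/def2-SVP in the gas phase, the energies are given in electronic energy and a barrier is counted from the separated molecules, unless something else is named.

How high is the saddle point, then? The calculation arrives at a 19.3 kcal/mol barrier at ωB97M-V/def2-TZVP//B3LYP-D3(BJ)/def2-SVP in the gas phase, in electronic energy, above the separated molecules. On the height of that climb, the blind forecast of 23.0 kcal/mol for the barrier in electronic energy above the separated molecules at ωB97M-V/def2-TZVP//B3LYP-D3(BJ)/def2-SVP in the gas phase lies 3.7 kcal/mol over the calculated value.

Keep the same structures and change the method: what do you see? One set of structures, the saddle point and the minima on both sides as optimised at B3LYP-D3(BJ)/def2-SVP, gives a barrier in electronic energy above the separated molecules in the gas phase of 13.8 kcal/mol at B3LYP-D3(BJ)/def2-SVP, 17.7 kcal/mol at B3LYP-D3(BJ)/def2-TZVP, 18.5 kcal/mol at ωB97X-D/6-311+G(d,p) and 19.3 kcal/mol at ωB97M-V/def2-TZVP. Start from the geometry's own level: in electronic energy in the gas phase, the change from B3LYP-D3(BJ)/def2-SVP to B3LYP-D3(BJ)/def2-TZVP//B3LYP-D3(BJ)/def2-SVP raises the barrier, counted from the separated molecules, by 3.9 kcal/mol. Alongside it, in electronic energy in the gas phase, the change from B3LYP-D3(BJ)/def2-SVP to ωB97X-D/6-311+G(d,p)//B3LYP-D3(BJ)/def2-SVP raises the barrier, counted from the separated molecules, by 4.7 kcal/mol.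

And the medium? At B3LYP-D3(BJ)/def2-SVP, in electronic energy, a conductor-like polarizable continuum model of acetonitrile in place of the gas phase moves the barrier, counted from the separated molecules, by 0.2 kcal/mol: the two values count as about the same. Next, at B3LYP-D3(BJ)/def2-SVP, in electronic energy, the SMD (solvation model based on density) continuum model of acetonitrile in place of the gas phase moves the barrier, counted from the separated molecules, by 0.6 kcal/mol: the two values count as about the same. Then, at B3LYP-D3(BJ)/def2-SVP, in electronic energy, a conductor-like polarizable continuum model of toluene in place of the gas phase moves the barrier, counted from the separated molecules, by 0.2 kcal/mol: the two values count as about the same. Lastly, at B3LYP-D3(BJ)/def2-SVP, in electronic energy, the SMD (solvation model based on density) continuum model of toluene in place of the gas phase moves the barrier, counted from the separated molecules, by 0.2 kcal/mol: the two values count as about the same.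

Where does the step lead? The path ends with a reaction energy of -18.4 kcal/mol at ωB97M-V/def2-TZVP//B3LYP-D3(BJ)/def2-SVP in the gas phase, in electronic energy, between the minima at the two ends of the path. The same path shows a reaction energy of -14.0 kcal/mol at B3LYP-D3(BJ)/def2-SVP in the gas phase, in electronic energy, between the minima at the two ends of the path. The calculation gives a reaction energy of -24.7 kcal/mol at ωB97M-V/def2-TZVP//B3LYP-D3(BJ)/def2-SVP in the gas phase, in electronic energy, between the separate, relaxed molecules of the two sides. The blind forecast of -27.0 kcal/mol for the reaction energy in electronic energy between the separate, relaxed molecules of the two sides at ωB97M-V/def2-TZVP//B3LYP-D3(BJ)/def2-SVP in the gas phase lies 2.3 kcal/mol under the calculated value.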